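In the reaction `N[C:7]1=[C:4]([OH:1])[CH2:8]N=N1>>[H]/[O+:1]=[C-:4]\[C:7]1(N)N=N[CH2:8]1`, an amino group sits on C7, a hydroxyl group sits on C4, and C8 is a methylene carbon. In this step a carbon-carbon bond forms, a carbon-carbon bond breaks, a carbon-oxygen single bond becomes a double bond and a carbon-carbon double bond becomes a single bond; the steps of its class, steps that start from one molecule, taken from a public data set and computed anew, all share this pattern of bonds between the same elements. Membership goes by the changing bonds and by which of them share an atom, not by what else the molecule bears; the largest member has 10 non-hydrogen atoms. The reactant `N[C:7]1=[C:4]([OH:1])[CH2:8]N=N1` is a five-membered ring of three carbons and two nitrogens, and those two nitrogens are joined by a double bond. Within it, C7 and C4 share the ring's carbon-carbon double bond, C8 stands between C4 and one nitrogen, and the other nitrogen is bonded to C7. In the step, C8-C4 breaks and C8-C7 forms. C4-O1 rises to a double bond, and C4-C7 drops to a single bond. The product `[H]/[O+:1]=[C-:4]\[C:7]1(N)[CH2:8]N=N1` holds a new four-membered ring of two carbons and two nitrogens. C7 now bears the amino group, C8, a ring nitrogen and C4, and C4 stands outside the ring. C4 bears only C7 and O1, with a formal negative charge as drawn, and O1 bears one hydrogen and a formal positive charge. Measured from the minimum at the reactant end of the path, the two barriers share one level, B3LYP-D3(BJ)/def2-SVP in the gas phase, which also gave geometries and harmonic frequencies; in this class one molecule passes through the saddle point. A barrier with zero-point energy is the electronic barrier plus the change in the energy that vibrations retain at absolute zero. -2.3 kcal/mol: that is the correction of this step, whose barrier is 89.1 kcal/mol in electronic energy and 86.8 kcal/mol with zero-point energy. Counted over 65 of the class's steps, the correction has a median of -1.9 kcal/mol; the middle four fifths reach from -2.5 kcal/mol to -1.4 kcal/mol; the step told here lies inside that range. For a further step of the class: its electronic barrier less 1.9 kcal/mol, margin 0.6 kcal/mol: enough in at least four of five counted steps. Here: 87.2 kcal/mol with the median correction, 86.8 kcal/mol by the calculation: 0.4 kcal/mol apart, inside the margin.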